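`COC(OC)[C:5]1=[C:4](C(F)(F)F)[O:9][C:8](=[O:2])[C:10]1=[O:1]`

Notes to self on this ring. Read the groups off the drawing before anything else. The ring has five atoms: C5, C4, O9, C8 and C10. C4 carries the trifluoromethyl group and C5 carries the dimethoxymethyl group, and these two carbons are joined by the ring double bond. O9 links C4 to C8. C8 and C10 are neighbouring carbonyl carbons, C8 with its oxygen O2 and C10 with its oxygen O1, and C10 closes the ring back to C5. So C8 sits between the ring oxygen and the other carbonyl carbon. The reaction as drawn, with labels: `COC(OC)[C:5]1=[C:4](C(F)(F)F)[O:9][C:8](=[O:2])[C:10]1=[O:1]>>COC(OC)[C:5]([C:4](C(F)(F)F)=[O:9])=[C:10]=[O:1].[C-:8]#[O+:2]`.

The step drawn here, read from left to right, is a loss of carbon monoxide from a furan-2,3-dione to an alpha-oxoketene.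

Compare the two sides atom by atom. O9-C8 breaks and C8-C10 breaks, so C8 keeps only O2 and leaves with it, and C8-O2 rises to a triple bond. On the remaining fragment, O9-C4 rises to a double bond, C5-C4 drops to a single bond, and C10-C5 rises to a double bond. C10 ends up with two double bonds, one to C5 and one to O1, and C4 keeps its trifluoromethyl group as a ketone carbon. Two bonds to one carbon have to go, and the open question is how they share the work.

From the structures one would expect O9-C8 to give way first. The forecaster reasoned that stretching it would put enolate-like charge on O9. It argued that the trifluoromethyl group on C4 would make that charge comfortable, and that C8 would take on acylium character with support from O2. C8-C10 should let go only after that; the forecaster mistakenly had it pushing its electron pair into the new C5-C10 double bond, but in this picture that pair leaves with C8 as the lone pair of carbon monoxide. The forecaster concluded that the whole motion would run in one stage through one transition state. It assumed that no stable intermediate would lie between the two cleavages. The barrier should reflect two opposite pulls: delocalization given up in the ring and a ketene created on one side, the first cleavage eased by the trifluoromethyl group on the other. The transition state should sit roughly midway, a central one, with O9-C8 largely broken and C8-C10 only partly stretched.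

On to the calculation. Unless something else is named, an energy here is an electronic energy at B3LYP-D3(BJ)/def2-SVP in the gas phase, and a barrier is counted from the minimum at the reactant end of the path. Bond orders are Wiberg bond orders in the IAO basis and charges are IAO charges. On the shape of the path, the blind forecast that the path would run in one stage holds: the path runs in one stage.

What to follow along that path is the pair of bonds to C8, each with its length and its order, and the energy beside them. Where do they stand near the beginning of the stretch? 1% into the stretch of the path in which the bonds change, the electronic energy at B3LYP-D3(BJ)/def2-SVP in the gas phase stands at 4.7 kcal/mol above the minimum at the reactant end of the path; O9-C8 is 1.46 Å long (bond order 0.88), C8-C10 is 1.61 Å long (0.84).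

Next stop is the top of the climb. Where on the stretch does the transition state lie? The transition state comes at 46% of the stretch of the path in which the bonds change. How high does it stand? The climb comes out as a 25.6 kcal/mol barrier in electronic energy above the minimum at the reactant end of the path at B3LYP-D3(BJ)/def2-SVP in the gas phase. Beside it goes a 25.5 kcal/mol barrier in electronic energy above the minimum at the reactant end of the path at ωB97M-V/def2-TZVP//B3LYP-D3(BJ)/def2-SVP in the gas phase. The blind forecast of 32.0 kcal/mol for the barrier in electronic energy above the minimum at the reactant end of the path at B3LYP-D3(BJ)/def2-SVP in the gas phase came out 6.4 kcal/mol too high.

Now its place between the two ends. The blind forecast that the transition state would be central does not hold: judged by how far the bond changes have come, the transition state is late.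

And the sequence of the two cleavages? The forecast that O9-C8 would change before C8-C10 along the path holds: along the path O9-C8 changes before C8-C10. Each bond has its own midpoint on the stretch to look up. O9-C8 is half changed at 23% of the stretch of the path in which the bonds change, and C8-C10 is half changed at 43% of that stretch. Back at the saddle itself, the two can be set side by side. At the transition state, C8-C10 is less advanced than O9-C8.

Where do O9-C8 and C8-C10 stand at the close of the stretch? 97% into the stretch of the path in which the bonds change, the electronic energy at B3LYP-D3(BJ)/def2-SVP in the gas phase stands at 19.4 kcal/mol above the minimum at the reactant end of the path; O9-C8 is 2.50 Å long (bond order 0.06), C8-C10 is 2.66 Å long (0.05). The point at 97% of that stretch is not the path's end: its energy stands 8.5 kcal/mol above the minimum at the product end of the path. The calculation gives a 10.9 kcal/mol reaction energy in electronic energy between the minima at the two ends of the path at B3LYP-D3(BJ)/def2-SVP in the gas phase.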